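Starting from the same two molecules, the chlorinated furan `Cl[c:1]1o[cH:8][cH:5][cH:2]1` and the aldehyde `Fc1cccc([CH:7]=[O:6])c1`, four paths lead to a cycloadduct: how do these paths differ, and what barrier does each one show?

The answer begins with the atoms. In the furan, C1 carries the chlorine, the ring oxygen joins C1 to C8, and C2 and C5 complete the ring on the other side. In the aldehyde, C7 is the carbonyl carbon, O6 is the carbonyl oxygen, and the benzene ring bearing the fluorine stays attached to C7 throughout. The carbonyl group adds across C1 and C8, the two ring carbons that flank the furan oxygen, and this can happen in two ways.

The ortho pairing is drawn as `Cl[c:1]1o[cH:8][cH:5][cH:2]1.Fc1cccc([CH:7]=[O:6])c1>>Fc1cccc([C@@H:7]2[C@@:1]3(Cl)O[C@H:8]([CH:5]=[CH:2]3)[O:6]2)c1`. Here C1-C7 forms and C8-O6 forms, and the carbonyl carbon ends up on the carbon that bears the chlorine. The meta pairing is drawn as `Cl[c:1]1o[cH:8][cH:5][cH:2]1.Fc1cccc([CH:7]=[O:6])c1>>Fc1cccc([C@@H:7]2[C@H:8]3O[C@:1](Cl)([CH:2]=[CH:5]3)[O:6]2)c1`. Here C8-C7 forms and C1-O6 forms, and the carbonyl oxygen ends up on the carbon that bears the chlorine.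

Each pairing then comes in an endo and an exo form, with the same bonds and a different name. The endo ortho path leads to `Fc1cccc([C@H]2O[C@H]3C=C[C@]2(Cl)O3)c1` and the exo ortho path to `Fc1cccc([C@H]2O[C@@H]3C=C[C@@]2(Cl)O3)c1`. The endo meta path leads to `Fc1cccc([C@H]2O[C@@]3(Cl)C=C[C@@H]2O3)c1` and the exo meta path to `Fc1cccc([C@H]2O[C@]3(Cl)C=C[C@H]2O3)c1`.

On every path two bonds form. In the old furan ring, C1-C2 and C5-C8 drop to single bonds, and C2-C5 rises to a double bond. The carbonyl bond C7-O6 drops to a single bond. At each transition state the reacting atoms form a ring of six atoms.

Three questions are open. How far have the forming bonds come at each transition state? How high is each barrier? Does the pairing or the endo and exo name separate the paths?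

The bond orders are of Wiberg's kind, in the IAO basis and the charges are IAO charges, at B3LYP-D3(BJ)/def2-SVP. Take the ortho pair first: the two forming bonds have made 53% of their change in bond order on average at the transition state of the endo ortho path, and the two forming bonds have made 53% of their change in bond order on average at the transition state of the exo ortho path. The meta pair comes next: the two forming bonds have made 52% of their change in bond order on average at the transition state of the endo meta path, and the two forming bonds have made 52% of their change in bond order on average at the transition state of the exo meta path.

Now the heights of the four paths. Unless something else is named, an energy here is an electronic energy at ωB97M-V/def2-TZVP on geometries from B3LYP-D3(BJ)/def2-SVP in the gas phase and a barrier is counted from the separated molecules. The endo ortho path has a 23.0 kcal/mol barrier in electronic energy above the separated molecules at ωB97M-V/def2-TZVP//B3LYP-D3(BJ)/def2-SVP in the gas phase on the endo ortho path. The exo ortho path comes to a 24.9 kcal/mol barrier in electronic energy above the separated molecules at ωB97M-V/def2-TZVP//B3LYP-D3(BJ)/def2-SVP in the gas phase on the exo ortho path. The endo meta path shows a 23.6 kcal/mol barrier in electronic energy above the separated molecules at ωB97M-V/def2-TZVP//B3LYP-D3(BJ)/def2-SVP in the gas phase on the endo meta path. The exo meta path has a 24.1 kcal/mol barrier in electronic energy above the separated molecules at ωB97M-V/def2-TZVP//B3LYP-D3(BJ)/def2-SVP in the gas phase on the exo meta path.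

Which of these stand apart? Take the two endo paths. The barrier in electronic energy above the separated molecules at ωB97M-V/def2-TZVP//B3LYP-D3(BJ)/def2-SVP in the gas phase of the endo ortho path and that of the endo meta path lie 0.6 kcal/mol apart, which counts as about the same. The endo ortho path and the endo meta path lie too close to name a winner. Within the ortho pair, the barrier in electronic energy above the separated molecules at ωB97M-V/def2-TZVP//B3LYP-D3(BJ)/def2-SVP in the gas phase on the endo ortho path, 23.0 kcal/mol, is lower than that on the exo ortho path, 24.9 kcal/mol. Within the meta pair, the barrier in electronic energy above the separated molecules at ωB97M-V/def2-TZVP//B3LYP-D3(BJ)/def2-SVP in the gas phase on the endo meta path, 23.6 kcal/mol, and that on the exo meta path, 24.1 kcal/mol, are about the same. One cross comparison remains: the barrier in electronic energy above the separated molecules at ωB97M-V/def2-TZVP//B3LYP-D3(BJ)/def2-SVP in the gas phase on the exo meta path, 24.1 kcal/mol, is higher than that on the endo ortho path, 23.0 kcal/mol. The four barriers span a range of 1.9 kcal/mol between the lowest and the highest value of the barrier in electronic energy above the separated molecules at ωB97M-V/def2-TZVP//B3LYP-D3(BJ)/def2-SVP in the gas phase in the series.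

What differs at the transition states themselves? As for the position along the path, the transition state is central in all four paths. How evenly do the two forming bonds share their change? In rising order of the synchronicity at the transition state: the endo meta path, 0.79, and the exo meta path, 0.80, about the same; the endo ortho path, 0.89, and the exo ortho path, 0.94, about the same.

The charges on the two furan carbons that take the new bonds come next. The optimised structures show C1 with a charge of 0.13 e at the transition state of the endo ortho path and C8 with a charge of 0.19 e. Beside them stand C1 with a charge of 0.13 e at the transition state of the exo ortho path and C8 with a charge of 0.19 e. The meta pair has C1 with a charge of 0.28 e at the transition state of the endo meta path and C8 with a charge of 0.03 e. Its exo member has C1 with a charge of 0.28 e at the transition state of the exo meta path and C8 with a charge of 0.03 e.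

Now the reaction energies. In rising order of the reaction energy in electronic energy between the separate, relaxed molecules of the two sides at ωB97M-V/def2-TZVP//B3LYP-D3(BJ)/def2-SVP in the gas phase: the endo ortho path, 0.7 kcal/mol, and the endo meta path, 1.2 kcal/mol, and the exo meta path, 1.2 kcal/mol, and the exo ortho path, 1.6 kcal/mol, about the same.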